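Let us put the step on the board: `[CH:9](CN(c1[c:3]ccnc1F)C(=O)CN(S(=O)(C)=O)c1c(Cl)cccc1)=[CH2:4]>>c1c(c(Cl)ccc1)N(CC(N1C[CH:9][CH2:4][c:3]2c1c(F)ncc2)=O)S(=O)(C)=O`. We begin with what sits around the reacting atoms. C3 is a carbon of a pyridine ring, and in the reactant it carries the unpaired electron. Its neighbour in the ring bears the amide nitrogen. The ring carbon on the other side of that neighbour bears a fluorine atom and touches the ring nitrogen. The amide nitrogen also bears the allyl group, with C9 as the inner alkene carbon and C4 as the methylene end. Its acyl chain holds a second nitrogen, which carries a methanesulfonyl group and a chlorophenyl ring.

In kind, the step is a closure of a six-membered ring by an aryl radical at an allyl group.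

What has to change? C4-C3 forms, and C4-C9 becomes single. No bond breaks as drawn. In the product the unpaired electron sits on C9, inside the new ring.

So we have open questions. How close are C4 and C3 at the saddle point? How far has C4-C9 stretched there? The computed structure has C4-C3 measuring 2.37 Å at the saddle, and beside it stands C4-C9 at 1.34 Å at the transition state. On either side of that picture, we compare C4-C9 at 1.32 Å at the path's reactant end and C4-C9 at 1.49 Å at the product end. The new bond appears with C4-C3 of length 1.50 Å at the path's product end.

How high is the climb? For the energies, the zero is the reactant-side minimum, in gas-phase electronic energy. Behind both geometries and energies stands a neural network potential, OrbMol v2. For this step we find a barrier that comes to 2.2 kcal/mol. And where does the step finish? The calculation finds a reaction energy that comes to -42.9 kcal/mol between the two end minima. The path was followed from one starting conformer. The potential imitates ωB97M-V/def2-TZVPD.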